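`COC(=O)c1ccc([C@@H:1]2[CH:9]=[CH:7][CH2:8][S@:5](=O)[O:6]2)cc1`

Exam question: trace the path on which the six-membered sultine below gives up sulfur dioxide, and state where the transition state lies and how high the barrier stands.

The ring of atoms in which the bonds change runs from C1 through C9, C7, C8, S5 and O6 back to C1. The step as drawn is `COC(=O)c1ccc([C@@H:1]2[CH:9]=[CH:7][CH2:8][S@:5](=O)[O:6]2)cc1>>COC(=O)c1ccc(/[CH:1]=[CH:9]\[CH:7]=[CH2:8])cc1.O=[S:5]=[O:6]`. The step drawn here, read from left to right, is a retro-hetero-Diels-Alder loss of sulfur dioxide from a sultine to a diene.

C1 is the ring carbon that carries the aryl group, a benzene ring with a methyl ester at the para position, and it also carries O6 and one hydrogen. C9 and C7 share the one double bond of the ring. C8 is a methylene carbon between C7 and S5. S5 holds O6, C8 and a second oxygen outside the ring.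

On the right of the arrow the ring is gone: C8-S5 breaks and C1-O6 breaks, which frees sulfur dioxide, made of S5, O6 and the outer oxygen. C9-C1 rises to a double bond, C8-C7 rises to a double bond, and C7-C9 drops to a single bond, which leaves the diene, a chain of the four carbons C1, C9, C7 and C8. O6-S5 gains double-bond character. The aryl group stays attached at C1 on both sides of the arrow, and its methyl ester takes no part in the bond changes as drawn.

Unless something else is named, an energy here is an electronic energy at B3LYP-D3(BJ)/def2-SVP in the gas phase, and a barrier is counted from the minimum at the reactant end of the path. This step's numbers are for its exo transition state. By bond order is meant the Wiberg bond order in the IAO basis, by charge the IAO charge.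

Look at C8-S5 and C1-O6: at 26% of the stretch of the path in which the bonds change the electronic energy at B3LYP-D3(BJ)/def2-SVP in the gas phase is 15.4 kcal/mol above the minimum at the reactant end of the path, with C8-S5 at 2.15 Å (bond order 0.59), C1-O6 at 1.81 Å (0.59).

Where does the transition state lie? The transition state lies at 41% of the stretch of the path in which the bonds change. Judged by how far the bond changes have come, the transition state is central. Along the path the bonds change in one stage.

How high is the barrier? The calculation gives a barrier in electronic energy above the minimum at the reactant end of the path at B3LYP-D3(BJ)/def2-SVP in the gas phase that comes to 18.0 kcal/mol. Beside it stands a barrier in electronic energy above the minimum at the reactant end of the path at ωB97M-V/def2-TZVP//B3LYP-D3(BJ)/def2-SVP in the gas phase that comes to 24.2 kcal/mol.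

Beyond the saddle point, the atoms to watch are still C8 and S5, and C1 and O6: at 99% of the stretch of the path in which the bonds change the electronic energy at B3LYP-D3(BJ)/def2-SVP in the gas phase is 8.4 kcal/mol above the minimum at the reactant end of the path, with C8-S5 at 2.75 Å (bond order 0.11), C1-O6 at 2.59 Å (0.04).

The point at 99% of that stretch is not the path's end: its energy stands 2.8 kcal/mol above the minimum at the product end of the path. The whole step has a reaction energy in electronic energy between the minima at the two ends of the path at B3LYP-D3(BJ)/def2-SVP in the gas phase that comes to 5.6 kcal/mol.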